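Which bonds, named by their atom labels, have to be made and broken in `C/[C:1]([N:8]=[N+:3]=[N-:7])=[N:5]\c1ccc(Br)cc1>>C[c:1]1[n:8][n:3][n:7][n:5]1-c1ccc(Br)cc1`, and how high is the barrier of this step?

As drawn, from left to right, this step is an azide-tetrazole ring closure.

N5-N7 is the one bond that has to be made. Of the bonds between the labelled atoms, none breaks outright: the others on the list are C1-N8, N5-C1, N8-N3 and N3-N7, and each of them keeps its two atoms joined. The reactant `C/[C:1]([N:8]=[N+:3]=[N-:7])=[N:5]\c1ccc(Br)cc1` is one open-chain molecule. Its azide group is the row of nitrogens N8, N3 and N7, bonded to C1 through N8, with a formal positive charge on N3 and a formal negative charge on N7. N7 is the end of that row and is bonded to N3 alone. C1 bears a methyl group and is joined by a double bond to N5. N5 bears a benzene ring with a bromine at the position opposite N5. N8, N3 and N7 carry no substituent and no hydrogen. The chain N5, C1, N8, N3, N7 has N5 at one end and N7 at the other, and N5-N7 joins those two ends, so a ring closes. In the same step, C1-N8 rises to a double bond, and N5-C1 and N8-N3 each drop to a single bond. N3-N7, drawn as a double bond in the reactant, lies inside the new ring of the product. The product `C[c:1]1[n:8][n:3][n:7][n:5]1-c1ccc(Br)cc1` has the same atoms as the reactant and holds a new five-membered ring of one carbon and four nitrogens. In it C1 bears the methyl group, N5 bears the bromophenyl ring, and the formal charges of the azide group are gone.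

Barriers from the reactant at its lowest located minimum, in electronic energy, in the gas phase, on geometries optimised at B3LYP-D3(BJ)/def2-SVP.

15.1 kcal/mol at B3LYP/def2-SVP, 14.3 kcal/mol at B3LYP-D3(BJ)/def2-SVP: this step's barrier moves by -0.8 kcal/mol between the two.

The 355 steps of its class computed alike show -0.6 kcal/mol in the median for that change, eight of ten between -1.0 kcal/mol and -0.5 kcal/mol: this step lies inside that span.

A next step of this class computed alike: its barrier at B3LYP/def2-SVP plus the class's median, give or take 0.4 kcal/mol, is what to expect at B3LYP-D3(BJ)/def2-SVP: it held in eight of ten or more of these steps.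

For this step too the sum came within the allowance: 14.5 kcal/mol, 0.2 kcal/mol from its barrier at B3LYP-D3(BJ)/def2-SVP.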